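As drawn in `N#CC[N:7]=[N+:2]=[N-:4].CN(C)C(=O)[CH:8]=[CH2:3]>>CN(C)C(=O)[C@@H:8]1[N:4]=[N:2][N:7](CC#N)[CH2:3]1`, N7 of the azide carries a cyanomethyl group, and a methylene carbon stands between N7 and the cyano group. N2, the central nitrogen, and N4, the terminal one, carry no substituent; N2 bears the formal plus charge and N4 the formal minus charge. In the alkene, C8 and C3 are the two carbons of the double bond. C8 carries the carbonyl carbon of the dimethylamide group and one hydrogen, and C3 is a bare methylene end. The cyano group and the amide carbonyl are drawn unchanged on both sides of the arrow. The azide chain has two ends, N7 and N4, and the double bond has two carbons, so two new bonds join the partners. N7-C3 forms, which places the substituted nitrogen on the methylene end. N4-C8 forms, which places the terminal nitrogen on the carbon with the amide group. C3-C8 drops to a single bond, and N7-N2 drops to a single bond. N2-N4 is drawn double on both sides, and the product carries no formal charges. The product `CN(C)C(=O)[C@H:8]1[CH2:3][N:7](CC#N)[N:2]=[N:4]1` is a five-membered ring of N7, N2, N4, C8 and C3, with three adjacent nitrogens. N7 keeps the cyanomethyl group and C8 keeps the dimethylamide group. Each of C3 and C8 ends with four single bonds, and C8 is a stereocentre, drawn with one configuration. At the saddle point the reacting atoms form a ring of five atoms, and the amide carbonyl is s-cis to the reacting C3-C8 double bond.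

Each number in a solvent rests on single points at the gas-phase geometries, in electronic energy at B3LYP-D3(BJ)/def2-SVP, and is set against the gas phase; the barrier is counted from the complex of the two partners; up to 0.5 kcal/mol counts as about the same. The calculation finds a barrier of 20.3 kcal/mol in the gas phase. With the conductor-like model, acetonitrile lowers the barrier by 1.2 kcal/mol; toluene lowers it by 0.6 kcal/mol. With SMD, acetonitrile lowers the barrier by 1.9 kcal/mol; toluene lowers it by 1.4 kcal/mol. Between the conductor-like model and SMD the barrier differs most for toluene: by 0.8 kcal/mol, SMD's being the lower. By charge is meant the IAO charge. The labelled atoms are the azide nitrogens N7, N2 and N4 and the alkene carbons C8 and C3: at them N7-C3 and N4-C8 form, and N7-N2 and C3-C8 drop to single bonds. At the transition state the labelled atoms bear 0.28 e less charge, signs aside, than at the reactant end of the path. Of every 100 steps computed alike whose labelled atoms bear over 0.10 e less charge, signs aside, at the transition state, acetonitrile in the conductor-like model lowers the barrier in 31, leaves it about the same in 36 and raises it in 33: this step is one of the 31 with the lower barrier; in SMD acetonitrile lowers this step's barrier.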